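The forecaster thought first of the two structures as halves of one ring. I write the step down: `CC(C)/[CH:4]=[N+:6](/C)[CH2-:7].CC[C:2]#[CH:8]>>CC[C:2]1=[CH:8][CH2:7][N:6](C)[C@H:4]1C(C)C`.

The step drawn here, read from left to right, is a 1,3-dipolar cycloaddition of an azomethine ylide to an alkyne.

Partner A is `[CH2-:7]/[N+:6](C)=[CH:4]\C(C)C`, which bears C4, N6 and C7, and partner B is `[CH:8]#[C:2]CC`, which bears C2 and C8.

I read the drawing before anything else. N6 bears a methyl group and the formal plus charge. C7 is a methylene end with the formal minus charge. C4 is a methine end with an isopropyl group. On the other side, C8 is the terminal alkyne carbon with its hydrogen, and C2 bears the ethyl group. Two bonds form: C4-C2 and C7-C8. C4-N6 drops to a single bond. The product ring holds five atoms, C2, C8, C7, N6 and C4, and it keeps a double bond between C2 and C8.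

Now the forecaster's line of thought. The forecaster thought partner A would feed a very high-lying filled orbital into the empty orbital of the triple bond. The forecaster judged C7 to be the more open and more electron-rich end. It expected C7 to attack C8, the carbon with only a hydrogen. That contact should be the shorter one. C4 should reach C2 with more trouble, since an isopropyl group and an ethyl group would meet there. The forecaster reasoned that two strong sigma bonds would outweigh the loss of one alkyne pi bond and the delocalization of the ylide. It expected a strongly exothermic step. That should pull the saddle point toward the reactant side, with long forming bonds. The forecaster argued that the same drive should hold the barrier down despite an unactivated alkyne. It expected an early transition state. It guessed one figure for the barrier above the complex and one for each forming bond.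

I turn to the calculation. What follows is free energy (low modes after Grimme, 1 atm) at ωB97M-V/def2-TZVP on geometries from B3LYP-D3(BJ)/def2-SVP in the gas phase, with each barrier counted from the complex of the two partners, wherever nothing else is named.

I start with the two ends of the path. Between them the calculation places a -71.2 kcal/mol reaction energy in free energy (low modes after Grimme, 1 atm) between the minima at the two ends of the path at ωB97M-V/def2-TZVP//B3LYP-D3(BJ)/def2-SVP in the gas phase.

Now the climb. The way to the saddle point comes to a 9.4 kcal/mol barrier in free energy (low modes after Grimme, 1 atm) above the complex of the two partners at ωB97M-V/def2-TZVP//B3LYP-D3(BJ)/def2-SVP in the gas phase. The blind forecast of 14.0 kcal/mol for the barrier in free energy (low modes after Grimme, 1 atm) above the complex of the two partners at ωB97M-V/def2-TZVP//B3LYP-D3(BJ)/def2-SVP in the gas phase proved 4.6 kcal/mol too high.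

Next the new bonds, one at a time. In the optimised saddle point I find C4-C2 measuring 2.55 Å at the transition state. The forecast of 2.45 Å for C4-C2 proved 0.10 Å too short, which counts as a hit.

I take the other contact. The same structure has C7-C8 measuring 2.46 Å. The forecast of 2.20 Å for C7-C8 proved 0.26 Å too short.

I set the pair side by side: C4-C2 at the transition state, 2.55 Å, is longer than C7-C8, 2.46 Å. I check the finished ring and see C4-C2 measuring 1.53 Å at the product end of the path and C7-C8 measuring 1.51 Å.

I move from distances to electrons. The charges are IAO charges and the bond orders are of Wiberg's kind, in the IAO basis, at B3LYP-D3(BJ)/def2-SVP.

The new contacts show a bond order of 0.20 for C4-C2 at the transition state and a bond order of 0.23 for C7-C8. The bonds around N6 carry a bond order of 1.33 for C4-N6 and a bond order of 1.33 for C7-N6. The alkyne unit has a bond order of 2.63 for C2-C8.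

Where does the charge go? Partner A has given up 0.14 e of charge at the transition state, and partner B has taken up 0.14 e of charge at the transition state.

How far along are the two bonds? C4-C2 has made 19% of its change in bond order at the transition state. C7-C8 has made 21% of its change in bond order. At the transition state, C7-C8 and C4-C2 are about equally far along, with a synchronicity of 0.95 at the transition state. The path runs in one stage. On average the two forming bonds stand at 20% of their change in bond order at the transition state. The blind forecast that the transition state would be early holds: the saddle point is early.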